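`F[C:9]1=[CH:4][CH2:5][CH2:1][CH:7]=[CH:13]1.N#C/[CH:3]=[CH:11]\C#N`

The question is which bonds change in this reaction, between which atoms, and how high its barrier stands. A fluorine atom on C9 and one cyano group on each of C3 and C11 are the groups at the reacting atoms of `F[C:9]1=[CH:4][CH2:5][CH2:1][CH:7]=[CH:13]1.N#C/[CH:3]=[CH:11]\C#N>>F[c:9]1[cH:4][cH:5][cH:1][cH:7][cH:13]1.N#C[CH2:3][CH2:11]C#N`. The step drawn here, read from left to right, is a transfer of two hydrogens from a dihydroarene to an alkene, drawn as one step.

The dihydroarene is `F[C:9]1=[CH:4][CH2:5][CH2:1][CH:7]=[CH:13]1`, a six-membered carbon ring with two double bonds as drawn, C9-C4 and C7-C13, linked through the single bond C13-C9. The other two ring atoms, C5 and C1, are neighbouring methylene carbons: C5 bears H5 and C1 bears H1, each beside a second hydrogen. C5 is bonded to C4 and C1 is bonded to C7, so each methylene carbon stands next to one end of the diene unit. C9 is joined to C5 through C4 alone, and C9 carries no hydrogen. C4, C7 and C13 carry one hydrogen each.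

The alkene is `N#C/[CH:3]=[CH:11]\C#N`: its double bond is C3-C11, each of these carbons bears one hydrogen and one cyano group, and the two cyano groups are drawn cis.

Two bonds break, H5-C5 and C1-H1. Two bonds form, H5-C3 and H1-C11. H5 thus passes from C5 to C3, and H1 passes from C1 to C11, in the same step. C3-C11 drops to a single bond. In the ring, C5-C1 gains double-bond character, and so do C5-C4, C1-C7 and C13-C9. The drawn double bonds C9-C4 and C7-C13 give up double-bond character.

What is new in the products is a benzene ring, `F[c:9]1[cH:4][cH:5][cH:1][cH:7][cH:13]1`, with fluorine on C9 and one hydrogen on each of the other five ring carbons, and `N#C[CH2:3][CH2:11]C#N`, in which C3 and C11 are methylene carbons, each bearing its cyano group.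

Both barriers count from the separated molecules, at B3LYP-D3(BJ)/def2-SVP, with geometries and harmonic frequencies of that level, as ideal gases at 298.15 K and 1 atm each; in this class two molecules meet at the saddle point. A Gibbs free energy of activation adds to the electronic barrier the changes in zero-point energy, thermal enthalpy and, times minus the temperature, entropy. In electronic energy 20.5 kcal/mol, in free energy 29.2 kcal/mol: this reaction's correction comes to +8.7 kcal/mol. The entropy term alone comes to +12.3 kcal/mol: at the saddle point two molecules move as one unit, and free motion has turned into vibration. 33 reactions counted for the class: a median correction of +8.8 kcal/mol, four in five between +8.5 kcal/mol and +9.8 kcal/mol; here it lies inside that range. Among these reactions a correction of +8.8 kcal/mol brought the electronic barrier to the one in free energy, within a margin of 1.0 kcal/mol, in at least four cases in five. This reaction's own sum, 29.3 kcal/mol, misses the computed 29.2 kcal/mol by 0.1 kcal/mol: inside the margin. B3LYP-D3(BJ)/def2-SVP puts this step's electronic barrier too low: on the same geometries ωB97M-V/def2-TZVP gives 31.3 kcal/mol.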